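The groups come first in `COC(=O)[C:4]1=[C:7](c2cccnc2)[C@@H:9]2O[C@H:8]1[CH:3]=[CH:5]2>>COC(=O)[c:4]1[c:7](-c2cccnc2)[cH:9]o[cH:8]1.[CH:5]#[CH:3]`: the ester group sits on C4, the pyridine ring sits on C7, and those two carbons share the drawn double bond on the substituted side. C8 stands next to C4, and C9 stands next to C7. These two bridgehead carbons each carry the bridging oxygen and one hydrogen. The other double bond, between C3 and C5, carries only hydrogens; C3 is attached to C8 and C5 is attached to C9.

Reading across the arrow, C9-C5 breaks and C8-C3 breaks. C3 and C5 leave as acetylene, `[CH:5]#[CH:3]`, and C3-C5 becomes its triple bond. What stays behind is a five-membered ring of C4, C7, C9, oxygen and C8, still carrying the ester group and the pyridine ring: `COC(=O)[c:4]1[cH:8]o[cH:9][c:7]1-c1cccnc1`. In that ring C9-C7 and C4-C8 gain double-bond character, while C7-C4 drops to a single bond. The step drawn here, read from left to right, is a retro-Diels-Alder loss of an alkyne from a 7-oxanorbornadiene to a furan.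

Anyone planning a route wants to know what this step costs. The saddle point and the minima on both sides were optimised at B3LYP-D3(BJ)/def2-SVP, and every other level here is a single point on those geometries. How high is the barrier for losing acetylene? What does each of the other levels give for it? And how far apart do the numbers lie from one level to the next?

Barriers are counted from the reactant at its lowest located minimum; unless something else is named they are given in electronic energy, in the gas phase, at B3LYP-D3(BJ)/def2-SVP. For the step as drawn, the starting figure is a barrier of 40.3 kcal/mol in electronic energy above the reactant at its lowest located minimum at B3LYP-D3(BJ)/def2-SVP in the gas phase. The next level in line, with the same basis set, returns a barrier of 45.7 kcal/mol in electronic energy above the reactant at its lowest located minimum at PBE0-D3(BJ)/def2-SVP//B3LYP-D3(BJ)/def2-SVP in the gas phase. Two levels with a different basis set remain. One of them gives a barrier of 39.7 kcal/mol in electronic energy above the reactant at its lowest located minimum at M06-2X/def2-TZVP//B3LYP-D3(BJ)/def2-SVP in the gas phase. The other gives a barrier of 43.8 kcal/mol in electronic energy above the reactant at its lowest located minimum at ωB97X-D/def2-TZVP//B3LYP-D3(BJ)/def2-SVP in the gas phase.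

Now the two sides of the step, with furan and acetylene apart. The starting figure here is a reaction energy of 19.7 kcal/mol in electronic energy between the separate, relaxed molecules of the two sides at B3LYP-D3(BJ)/def2-SVP in the gas phase. The next level in line returns a reaction energy of 28.6 kcal/mol in electronic energy between the separate, relaxed molecules of the two sides at PBE0-D3(BJ)/def2-SVP//B3LYP-D3(BJ)/def2-SVP in the gas phase. For the remaining two levels the figures are a reaction energy of 15.1 kcal/mol in electronic energy between the separate, relaxed molecules of the two sides at M06-2X/def2-TZVP//B3LYP-D3(BJ)/def2-SVP in the gas phase and a reaction energy of 18.1 kcal/mol in electronic energy between the separate, relaxed molecules of the two sides at ωB97X-D/def2-TZVP//B3LYP-D3(BJ)/def2-SVP in the gas phase.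

How far does each barrier sit from the figure at the level of the geometry? Taking the levels in the same order, in electronic energy in the gas phase, the change from B3LYP-D3(BJ)/def2-SVP to PBE0-D3(BJ)/def2-SVP//B3LYP-D3(BJ)/def2-SVP raises the barrier, counted from the reactant at its lowest located minimum, by 5.4 kcal/mol. For the next one, in electronic energy in the gas phase, the change from B3LYP-D3(BJ)/def2-SVP to M06-2X/def2-TZVP//B3LYP-D3(BJ)/def2-SVP moves the barrier, counted from the reactant at its lowest located minimum, by 0.6 kcal/mol, which counts as about the same. To close the set, in electronic energy in the gas phase, the change from B3LYP-D3(BJ)/def2-SVP to ωB97X-D/def2-TZVP//B3LYP-D3(BJ)/def2-SVP raises the barrier, counted from the reactant at its lowest located minimum, by 3.5 kcal/mol.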